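`CO[B:2](OC)[CH2:7]/[CH:4]=[CH:8]/Cl.FC[CH:5]=[O:3]`

Two bonds have to be made, C8-C5 and B2-O3, and one has to be broken, C7-B2. What has to be known is which atoms these are. In `CO[B:2]([CH2:7]/[CH:4]=[CH:8]/Cl)OC` the boron B2 carries two methoxy groups and the methylene carbon C7; C7 is joined to C4, and C4 is double-bonded to C8, which bears the chlorine. In `[O:3]=[CH:5]CF` the aldehyde carbon C5 is double-bonded to O3 and carries the fluoromethyl group.

The product `[CH2:7]=[CH:4][C@H:8](Cl)[C@@H:5](CF)[O:3][B:2](OC)OC` shows what else has to change. C4-C7 rises to a double bond, C8-C4 drops to a single bond, and O3-C5 drops to a single bond. Boron now carries three oxygens, and C5 and C8 are neighbouring stereocentres, with the chlorine still on C8 and a vinyl group beside it. The six reacting atoms B2, O3, C5, C8, C4 and C7 form a ring at the transition state, and its shape in the optimised structure is a boat.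

The drawings stop there, and a sceptic has three questions left. How high is the barrier? Where on the path does the transition state lie? And do the bonds change together or one after the other?

Neither energies nor bond orders mean anything until their terms are fixed. The level is B3LYP-D3(BJ)/def2-SVP in the gas phase and the energies are given in electronic energy, unless something else is named; a barrier is counted from the complex of the two partners. Likewise, by bond order is meant the Wiberg bond order in the IAO basis.

At the reactant end there are three contacts to inspect: the two new ones and the boron-carbon bond that has to go. 1% into the stretch of the path in which the bonds change, the electronic energy at B3LYP-D3(BJ)/def2-SVP in the gas phase stands at 5.8 kcal/mol above the complex of the two partners; C8-C5 is 2.81 Å long (bond order 0.02), B2-O3 is 2.26 Å long (0.14), C7-B2 is 1.63 Å long (0.91).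

Now the height of the pass. A single level leaves a sceptic asking for another. The climb comes out as a 16.4 kcal/mol barrier in electronic energy above the complex of the two partners at B3LYP-D3(BJ)/def2-SVP in the gas phase, with a 20.2 kcal/mol barrier in electronic energy above the complex of the two partners at ωB97M-V/def2-TZVP//B3LYP-D3(BJ)/def2-SVP in the gas phase beside it.

Where along the stretch does that summit stand? The transition state comes at 51% of the stretch of the path in which the bonds change, and judged by how far the bond changes have come, the transition state is central.

The question of order has to be put bond by bond, with a mark for each. Take the carbon-carbon bond being made and the boron-carbon bond being lost. C8-C5 reaches half of its change at 61% of the stretch of the path in which the bonds change, and C7-B2 reaches half of its change at 62% of that stretch. Along the path C8-C5 and C7-B2 change together.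

The boron-oxygen bond still needs its own mark. B2-O3 reaches half of its change at 42% of the stretch of the path in which the bonds change. And what does the saddle point itself show for this bond? At the transition state, C8-C5 is less advanced than B2-O3, and at the transition state, C7-B2 is less advanced than B2-O3.

That leaves the product end of the stretch, with the same three bonds to inspect once again.

98% into the stretch of the path in which the bonds change, the electronic energy at B3LYP-D3(BJ)/def2-SVP in the gas phase stands at 15.0 kcal/mol below the complex of the two partners; C8-C5 is 1.60 Å long (bond order 0.92), B2-O3 is 1.39 Å long (1.05), C7-B2 is 2.43 Å long (0.08).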